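The question: how far do the barrier and the reaction energy of this step differ from level to level, with the structures taken from a single optimisation?

As drawn, `[CH2:8]=[S+:6][O-:5].C[C:3](C)=[CH:7]C(F)F>>C[C:3]1(C)[CH2:8][S:6][O:5][C@@H:7]1C(F)F` has a methylene end, C8, on S6, and S6 carries O5, with a formal positive charge on S6 and a formal negative charge on O5. In the alkene, C3 carries two methyl groups, and C7 carries one hydrogen and the difluoromethyl group. Two bonds form, C8-C3 and O5-C7. C8-S6 drops to a single bond and C3-C7 drops to a single bond. The product is a five-membered ring of C3, C8, S6, O5 and C7.

As drawn, from left to right, this step is a 1,3-dipolar cycloaddition of a sulfine (a thiocarbonyl oxide) to an alkene.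

The transition state is exo, and its reacting atoms form a ring of five atoms. The saddle point and the minima on both sides were optimised at B3LYP-D3(BJ)/def2-SVP in the gas phase, and every other level here is a single point on those structures. How high is the barrier at the level of the optimisation? What does each other level give, and how large is each shift?

Barriers are counted from the separated molecules; unless something else is named they are given in electronic energy, in the gas phase, at B3LYP-D3(BJ)/def2-SVP. The starting value is a barrier of 9.2 kcal/mol in electronic energy above the separated molecules at B3LYP-D3(BJ)/def2-SVP in the gas phase. For the whole step the calculation has a reaction energy in electronic energy between the separate, relaxed molecules of the two sides at B3LYP-D3(BJ)/def2-SVP in the gas phase that comes to -45.7 kcal/mol.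

The dispersion term is the natural thing to ask about next. At B3LYP-D3(BJ)/def2-SVP, in electronic energy, the D3(BJ) dispersion term lowers the barrier, counted from the separated molecules, by 9.2 kcal/mol. Dropping that term and keeping the basis set leads to the next pair of numbers. This pair opens with a barrier of 18.4 kcal/mol in electronic energy above the separated molecules at B3LYP/def2-SVP//B3LYP-D3(BJ)/def2-SVP in the gas phase. Beside it stands a reaction energy in electronic energy between the separate, relaxed molecules of the two sides at B3LYP/def2-SVP//B3LYP-D3(BJ)/def2-SVP in the gas phase that comes to -37.2 kcal/mol.

Now the dispersion term is back in place and the basis set changes. The saddle point here has a barrier of 18.8 kcal/mol in electronic energy above the separated molecules at B3LYP-D3(BJ)/def2-TZVP//B3LYP-D3(BJ)/def2-SVP in the gas phase. The two ends of the step are separated by a reaction energy in electronic energy between the separate, relaxed molecules of the two sides at B3LYP-D3(BJ)/def2-TZVP//B3LYP-D3(BJ)/def2-SVP in the gas phase that comes to -25.8 kcal/mol. In electronic energy in the gas phase, the change from B3LYP-D3(BJ)/def2-SVP to B3LYP-D3(BJ)/def2-TZVP//B3LYP-D3(BJ)/def2-SVP raises the barrier, counted from the separated molecules, by 9.6 kcal/mol.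

A second functional comes next, at the basis set of the optimisation. The calculation yields a barrier of 14.6 kcal/mol in electronic energy above the separated molecules at ωB97X-D/def2-SVP//B3LYP-D3(BJ)/def2-SVP in the gas phase. For the whole step there is a reaction energy in electronic energy between the separate, relaxed molecules of the two sides at ωB97X-D/def2-SVP//B3LYP-D3(BJ)/def2-SVP in the gas phase that comes to -50.8 kcal/mol. In electronic energy in the gas phase, the change from B3LYP-D3(BJ)/def2-SVP to ωB97X-D/def2-SVP//B3LYP-D3(BJ)/def2-SVP raises the barrier, counted from the separated molecules, by 5.4 kcal/mol.

Then the basis set changes again, with this second functional kept. The saddle point now has a barrier of 24.3 kcal/mol in electronic energy above the separated molecules at ωB97X-D/def2-TZVP//B3LYP-D3(BJ)/def2-SVP in the gas phase. Beside it stands a reaction energy in electronic energy between the separate, relaxed molecules of the two sides at ωB97X-D/def2-TZVP//B3LYP-D3(BJ)/def2-SVP in the gas phase that comes to -31.4 kcal/mol. In electronic energy in the gas phase, the change from B3LYP-D3(BJ)/def2-SVP to ωB97X-D/def2-TZVP//B3LYP-D3(BJ)/def2-SVP raises the barrier, counted from the separated molecules, by 15.1 kcal/mol.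

Last comes a third functional, with that same basis set. Here the calculation has a barrier of 21.6 kcal/mol in electronic energy above the separated molecules at ωB97M-V/def2-TZVP//B3LYP-D3(BJ)/def2-SVP in the gas phase. For the whole step it has a reaction energy in electronic energy between the separate, relaxed molecules of the two sides at ωB97M-V/def2-TZVP//B3LYP-D3(BJ)/def2-SVP in the gas phase that comes to -35.6 kcal/mol. In electronic energy in the gas phase, the change from B3LYP-D3(BJ)/def2-SVP to ωB97M-V/def2-TZVP//B3LYP-D3(BJ)/def2-SVP raises the barrier, counted from the separated molecules, by 12.4 kcal/mol.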